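`C[C:3](C)=[C:9]=O.CC(C)OC[C:4]#[CH:8]>>CC(C)OC[C:4]1=[CH:8][C:9](=O)[C:3]1(C)C`

`C[C:3](C)=[C:9]=O.FC[C:4]#[CH:8]>>C[C:3]1(C)[C:9](=O)[CH:8]=[C:4]1CF`

The two reactions drawn here belong to one class: read from left to right, each is a [2+2] cycloaddition of a ketene with an alkyne to a cyclobutenone.

Both reactions use the same ketene, whose C3 carries two methyl groups and is double-bonded to C9, which is in turn double-bonded to its oxygen. Both also use a terminal alkyne, with C8 as the end carbon bearing one hydrogen and C4 as the inner carbon bearing a methylene group. In the isopropoxy member and the fluoro member alike, two new bonds form: C3-C4 and C9-C8. No bond breaks outright. C3-C9 drops to a single bond, and the C8-C4 triple bond becomes a double bond. The one change between the members sits on the methylene group: the isopropoxy member has an isopropoxy group there, bound through its oxygen, and the fluoro member has a fluorine atom. That group stands on no reacting atom. The methylene carbon lies between it and C4, so it is one atom removed from an atom that gains a bond. Each product is a cyclobutenone, a four-membered ring of C3, C4, C8 and C9: C9 is the ketone carbon, C3 holds both methyl groups, C4 and C8 share the ring double bond, and C4 keeps the substituted methylene arm.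

The geometries come from B3LYP-D3(BJ)/def2-SVP for both kinds of energy, the harmonic frequencies from the same level; the level B3LYP-D3(BJ)/def2-SVP and the gas phase apply to every barrier here; at 1.0 kcal/mol or less a gap counts as too close to call; the two barriers have the same kind of zero: the separated molecules; for the free energies every molecule counts as an ideal gas at 1 atm and 298.15 K; the free energy, unlike the electronic energy, counts that two separate molecules give up free motion to reach one saddle point.

In electronic energy, the isopropoxy member has a barrier of 18.1 kcal/mol and the fluoro member one of 20.2 kcal/mol, a gap of 2.1 kcal/mol with the isopropoxy member as the lower.

The barriers in free energy are 30.2 kcal/mol for the isopropoxy member and 31.8 kcal/mol for the fluoro member; between the two lies a gap of 1.6 kcal/mol, the isopropoxy member being the lower.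

The change from electronic energy to free energy moves the isopropoxy member's barrier by +12.1 kcal/mol and the fluoro member's by +11.6 kcal/mol; with its sign, as the fluoro member's barrier less the isopropoxy member's, the gap reads +2.1 kcal/mol and then +1.6 kcal/mol: a move of 0.5 kcal/mol.

Among 60 counted pairs that 53 reactions of the class form, 11.6 kcal/mol is the median size of a barrier's move and 0.9 kcal/mol that of a gap's; eight of ten gaps move by 1.9 kcal/mol or less; where the gap is called in electronic energy, in 50 pairs, the order holds in free energy in 44, turns in none and is too close to call in 6; the count takes in this pair too.

Turning to a further pair of the class, take the gap in electronic energy as the estimate of the gap in free energy, usually to within 1.9 kcal/mol; a barrier by itself moves by 11.6 kcal/mol in the median, at least twice as far as a gap (0.9 kcal/mol); the 1.9 kcal/mol comes from the spread of the gaps' moves and says nothing of the error of the harmonic treatment.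

This pair's own move of the gap, 0.5 kcal/mol, lies within the 1.9 kcal/mol that covers eight cases of ten; and the order stands: the lower barrier is the isopropoxy member's in electronic energy and in free energy.

How often such an estimate holds was counted on some computed cases of the class; for further cases it may hold less often.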